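Nothing here gets taken on trust, so start at the reactant end of the path, with the structures as drawn and no number in hand. The reaction reads `C[Si](C)(C)/[C:2](=[C:3](\C)[N-:5][N+:4]#[C:8]C)[CH3:7]>>C[Si](C)(C)[C:2](/[C:3](C)=[N:5]\[N:4]=[CH:8]\C)=[CH2:7]`.

Go through the reactant atom by atom. C8 carries a methyl group and is drawn with a triple bond to N4, which bears the positive charge. N4 is bonded to N5, which bears the negative charge. N5 is bonded to C3, and C3 carries a methyl group of its own and a double bond to C2. C2 carries the trimethylsilyl group and the methyl carbon C7, and H7 is one of the three hydrogens on C7.

Now check the same atoms on the other side of the arrow. The former H7 sits on C8 there, so H7-C7 breaks and H7-C8 forms. C7-C2 rises to a double bond, C3-N5 rises to a double bond, and C2-C3 drops to a single bond. N4-C8 is drawn double on this side, where it was triple on the other. The trimethylsilyl group stays on C2.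

As drawn, from left to right, this step is a [1,6] shift of hydrogen from a methyl group, cis to the dipole on the far carbon of the vinyl group, to the nitrile carbon of an N-vinyl nitrile imine, giving an azine. This shift is one of two rival steps of this nitrile imine, and this calculation does not show it to beat the other, ring closure to a 4H-pyrazole.

Energies now enter, and with them the ground rules. The level is B3LYP-D3(BJ)/def2-SVP in the gas phase, the energies are given in electronic energy and a barrier is counted from the minimum at the reactant end of the path, unless something else is named. The bond orders are of Wiberg's kind, in the IAO basis and the charges are IAO charges.

Trust the drawing only as far as it goes: it gives H7 a bond to C7 and none to C8. Where does H7 actually stand between those two carbons a stretch into the path, and at what energy? In the calculation, once 24% of the stretch of the path in which the bonds change lies behind, the electronic energy at B3LYP-D3(BJ)/def2-SVP in the gas phase has come to 13.1 kcal/mol above the minimum at the reactant end of the path; H7-C8 measures 1.75 Å (bond order 0.11), H7-C7 measures 1.13 Å (0.83).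

How high must H7 climb to pass from C7 to C8? The climb comes out as an 18.6 kcal/mol barrier at B3LYP-D3(BJ)/def2-SVP in the gas phase, in electronic energy, above the minimum at the reactant end of the path. Beside that figure stands a 21.6 kcal/mol barrier at ωB97M-V/def2-TZVP//B3LYP-D3(BJ)/def2-SVP in the gas phase, in electronic energy, above the minimum at the reactant end of the path.

Where on the path does that transition state lie? 49% of the stretch of the path in which the bonds change lies before the transition state. And how far have H7-C7 and H7-C8 changed at that point? At the transition state the two forming and breaking bonds stand, on average, at 44% of their change in bond order; under 40% counts as early and over 60% as late, so it is central; the per cent of the stretch measures something else, the place on the way. Along the path the bonds change in one stage.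

Does the stretch really bring H7 home to C8, and what remains of H7-C7 at its close? On the computed path, once 100% of the stretch of the path in which the bonds change lies behind, the electronic energy at B3LYP-D3(BJ)/def2-SVP in the gas phase has come to 2.2 kcal/mol above the minimum at the reactant end of the path; H7-C8 measures 1.10 Å (bond order 0.87), H7-C7 measures 2.00 Å (0.04).

At 100% of that stretch the path is not yet at its end: the energy there lies 29.7 kcal/mol above the minimum at the product end of the path. The calculation gives a -27.5 kcal/mol reaction energy at B3LYP-D3(BJ)/def2-SVP in the gas phase, in electronic energy, between the minima at the two ends of the path.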